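Question: in `O=C1CC[CH:2]=[C:7]1Br.Fc1c(F)c(F)c([C:8](=[O:3])[O:5][OH:1])c(F)c1F>>O=C1CC[C@H:2]2[C@:7]1(Br)[O:1]2.Fc1c(F)c(F)c([C:8]([OH:3])=[O:5])c(F)c1F`, which bonds change, in what sequence, and how high is the barrier?

One molecule is a ketone with a ring of five atoms. C7 is bonded to the ketone carbon and carries the bromine. Its double-bond partner C2 carries one hydrogen and a ring methylene group. The other molecule has O1 joined to H1 and to O5. O5 sits on C8, which also bears the carbonyl oxygen O3 and a benzene ring with five fluorines.

Three bonds form: C2-O1, C7-O1 and H1-O3. Two break: O1-H1 and O1-O5. C2-C7 drops to a single bond, C8-O3 drops to a single bond, and O5-C8 rises to a double bond.

The step drawn here, read from left to right, is an epoxidation of an alkene by a peracid (the Prilezhaev reaction).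

The forecaster reasoned that the ketone and the bromine would make the double bond a poor nucleophile. It expected the five fluorines to make the peracid a strong electrophile. The forecaster concluded that the barrier would stand above that of a plain alkene. The forecaster thought that the passage of H1 from O1 to O3 would be a single event, with H1-O3 and O1-H1 changing together. The forecaster judged that the heavy atoms would keep a pace of their own, with H1 still sitting on O1 at the saddle point. The path was thought to run in two stages through one saddle point. The forecaster expected a transition state central between reactant and product.

For the energies of the calculation, unless something else is named, barriers are counted from the complex of the two partners and given in electronic energy, in the gas phase, at B3LYP-D3(BJ)/def2-SVP. For the bonds, by bond order is meant the Wiberg bond order in the IAO basis.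

The atoms to watch are O1, C2, C7, O3 and H1. 3% of the way along the stretch of the path in which the bonds change, the electronic energy at B3LYP-D3(BJ)/def2-SVP in the gas phase lies 17.0 kcal/mol above the complex of the two partners; C2-O1 measures 2.24 Å (bond order 0.08), C7-O1 measures 2.52 Å (0.05), H1-O3 measures 1.73 Å (0.10), O1-H1 measures 1.00 Å (0.75), O1-O5 measures 1.52 Å (0.89).

Where does the transition state lie? The transition state lies at 32% of the stretch of the path in which the bonds change. Around O1 and O5, 32% of the way along the stretch of the path in which the bonds change, the electronic energy at B3LYP-D3(BJ)/def2-SVP in the gas phase lies 26.1 kcal/mol above the complex of the two partners; C2-O1 measures 1.89 Å (bond order 0.40), C7-O1 measures 2.27 Å (0.20), H1-O3 measures 1.67 Å (0.13), O1-H1 measures 1.01 Å (0.72), O1-O5 measures 1.83 Å (0.50). As to the place of the saddle point, the blind forecast that the transition state would be central does not hold: early or late is judged here by the bond orders: on average the several forming and breaking bonds have come 26% of their way at the transition state (early under 40%, late over 60%), which makes it early; the place on the way, in per cent of the stretch, is a second measure.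

How high is the climb? The calculation gives a barrier of 34.8 kcal/mol at ωB97M-V/def2-TZVP//B3LYP-D3(BJ)/def2-SVP in the gas phase, in electronic energy, above the complex of the two partners. On the path itself stands a barrier of 26.1 kcal/mol at B3LYP-D3(BJ)/def2-SVP in the gas phase, in electronic energy, above the complex of the two partners. The blind forecast of 22.0 kcal/mol for the barrier in electronic energy above the complex of the two partners at B3LYP-D3(BJ)/def2-SVP in the gas phase was 4.1 kcal/mol too low.

Do the bonds change together or one after the other? Along the path C7-O1 lags behind O1-O5. O1-O5 reaches half of its change at 33% of the stretch of the path in which the bonds change, and C7-O1 reaches half of its change at 73% of that stretch. The blind forecast that the path would run in two stages does not hold: along the path the bonds change in one stage.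

Next in view is H1, which passes from O1 to O3. H1-O3 reaches half of its change at 80% of the stretch of the path in which the bonds change, and O1-H1 reaches half of its change at 80% of that stretch. The blind forecast that the two bonds would change together along the path holds: along the path H1-O3 and O1-H1 change together.

From the point at 32% of the stretch of the path in which the bonds change, the energy has 69.9 kcal/mol yet to fall to the minimum at the product end of the path. The step has a -43.8 kcal/mol reaction energy at B3LYP-D3(BJ)/def2-SVP in the gas phase, in electronic energy, between the minima at the two ends of the path.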